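`CC[C@@:6]1(c2ccc([N+](=O)[O-])cc2)[CH2:1][C:8](=O)[O:4]1`

The bonds to be broken and made are C1-C6, O4-C8, C1-C8 and C6-O4, all four in this reaction: `CC[C@@:6]1(c2ccc([N+](=O)[O-])cc2)[CH2:1][C:8](=O)[O:4]1>>CC[C:6](c1ccc([N+](=O)[O-])cc1)=[O:4].O=[C:8]=[CH2:1]`. The step drawn here, read from left to right, is a [2+2] cycloreversion of a beta-lactone to a ketene and a carbonyl compound.

The reactant is built around a four-membered ring, and going round it one meets C1, C6, O4 and C8, then C1 again. C1 is a methylene carbon: two hydrogens and its two ring bonds, to C6 and C8. C8 is the carbonyl carbon of the cyclic ester, bonded to C1 and O4 in the ring and bearing a carbonyl oxygen outside it. That carbonyl oxygen has no label, and it is in none of the bonds that change. O4 is the ring oxygen, singly bonded to C6 and C8. C6 carries no hydrogen. Besides C1 and O4, it bears an ethyl group and a phenyl ring, and it is a stereocentre as drawn. The phenyl ring has a nitro group at the position opposite C6.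

The four bonds named at the start are the four sides of the ring. C1-C6 and O4-C8 are opposite sides and share no atom, and C1-C8 and C6-O4 are the remaining pair. C1-C6 breaks and O4-C8 breaks, so the ring opens into two separate molecules. C1-C8 rises to a double bond, and C6-O4 rises to a double bond. C6 is now a ketone carbon, bearing O4, the ethyl group and the nitrophenyl ring, and it is no longer a stereocentre. C8 now bears its carbonyl oxygen and C1, and C1 keeps its two hydrogens. No hydrogen moves.

The geometries come from B3LYP-D3(BJ)/def2-SVP; the barriers, electronic energies in the gas phase, count from the reactant at its lowest located minimum. The barrier of this step: 49.3 kcal/mol at B3LYP/def2-SVP; 48.8 kcal/mol at B3LYP-D3(BJ)/def2-SVP; the move, -0.5 kcal/mol. Among the 161 steps of its class computed alike the median move is -0.6 kcal/mol; between -1.1 kcal/mol and 0.0 kcal/mol lie eight of ten: this step lies inside that span. The barrier at B3LYP/def2-SVP with the class's median added came within 0.6 kcal/mol of the barrier at B3LYP-D3(BJ)/def2-SVP in eight of ten or more of these steps: allow for as much on a next step of the class. This step's own sum, 48.7 kcal/mol, misses its barrier at B3LYP-D3(BJ)/def2-SVP by 0.1 kcal/mol: within the allowance.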